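`C[CH:6]([CH3:8])[S@+:2](C)[CH-:5]c1cccc(Cl)c1`

Start with the sulfur as drawn. S2 carries a formal positive charge and three carbons: a methyl group, the isopropyl carbon C6, and C5, which bears a formal negative charge and a chlorinated phenyl ring. C6 holds the methyl carbon C8, and C8 holds H8. Now you can read the whole change: `C[CH:6]([CH3:8])[S@+:2](C)[CH-:5]c1cccc(Cl)c1>>C[CH:6]=[CH2:8].C[S:2][CH2:5]c1cccc(Cl)c1`. The step drawn here, read from left to right, is an alpha',beta elimination of a free sulfonium ylide over five centres, the ylide carbon taking the beta hydrogen, giving an alkene and a sulfide. Which bonds change? H8-C5 forms, H8-C8 breaks, C6-S2 breaks, and C8-C6 rises to a double bond.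

What should you expect from the structures alone? The forecaster reasoned that C5 should serve as a strong internal base. The forecaster argued that the bond from sulfur to a secondary carbon should already be weak, and that the cyclic arrangement should let bond making and breaking overlap well. The forecaster expected these features to keep the barrier down, while an unactivated methyl hydrogen and an aryl-tempered ylide should work against them. And the energy of the whole step? The forecaster reasoned that collapsing the separated charges into two neutral molecules should release energy. The forecaster expected a new carbon-carbon double bond and a benzylic carbon-hydrogen bond to favour the products too, mistaking the latter for a strong one, though it is weaker than the methyl carbon-hydrogen bond that breaks. The forecaster concluded that the step should run strongly downhill.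

How high is the climb, then? Here the level is ωB97M-V/def2-TZVP//B3LYP-D3(BJ)/def2-SVP in the gas phase, energies are told in electronic energy and a barrier is measured from the reactant at its lowest located minimum, save where something else is named. For this saddle point the calculation gives a barrier of 22.8 kcal/mol above the reactant at its lowest located minimum, in electronic energy at ωB97M-V/def2-TZVP//B3LYP-D3(BJ)/def2-SVP in the gas phase. On the barrier, the blind forecast of 21.0 kcal/mol for the barrier in electronic energy above the reactant at its lowest located minimum at ωB97M-V/def2-TZVP//B3LYP-D3(BJ)/def2-SVP in the gas phase turned out 1.8 kcal/mol too low, which counts as a hit.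

Does the count depend on where you start? Starting from the path's own reactant end, you get a barrier of 22.6 kcal/mol above the minimum at the reactant end of the path, in electronic energy at ωB97M-V/def2-TZVP//B3LYP-D3(BJ)/def2-SVP in the gas phase.

And what happens when you keep the geometries and change the level? On the geometries optimised at B3LYP-D3(BJ)/def2-SVP, the saddle point's and those of the minima on both sides, the barrier in electronic energy above the reactant at its lowest located minimum in the gas phase comes to 12.5 kcal/mol at B3LYP-D3(BJ)/def2-SVP, 13.8 kcal/mol at B3LYP/6-31G(d), 18.4 kcal/mol at M06-2X/6-311+G(d,p), 18.4 kcal/mol at ωB97X-D/6-311+G(d,p) and 22.8 kcal/mol at ωB97M-V/def2-TZVP. Take each against the geometry's own level. For the first pair, going from B3LYP-D3(BJ)/def2-SVP to B3LYP/6-31G(d)//B3LYP-D3(BJ)/def2-SVP, in electronic energy in the gas phase, raises the barrier, counted from the reactant at its lowest located minimum, by 1.3 kcal/mol. Next in the row, going from B3LYP-D3(BJ)/def2-SVP to M06-2X/6-311+G(d,p)//B3LYP-D3(BJ)/def2-SVP, in electronic energy in the gas phase, raises the barrier, counted from the reactant at its lowest located minimum, by 5.9 kcal/mol. And going from B3LYP-D3(BJ)/def2-SVP to ωB97X-D/6-311+G(d,p)//B3LYP-D3(BJ)/def2-SVP, in electronic energy in the gas phase, raises the barrier, counted from the reactant at its lowest located minimum, by 5.9 kcal/mol.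

Where does the step lead? The path ends with a -23.3 kcal/mol reaction energy between the minima at the two ends of the path, in electronic energy at ωB97M-V/def2-TZVP//B3LYP-D3(BJ)/def2-SVP in the gas phase. The same path carries a -25.2 kcal/mol reaction energy between the minima at the two ends of the path, in electronic energy at B3LYP-D3(BJ)/def2-SVP in the gas phase. The products show a -20.8 kcal/mol reaction energy between the separate, relaxed molecules of the two sides, in electronic energy at ωB97M-V/def2-TZVP//B3LYP-D3(BJ)/def2-SVP in the gas phase. The blind forecast of -30.0 kcal/mol for the reaction energy in electronic energy between the separate, relaxed molecules of the two sides at ωB97M-V/def2-TZVP//B3LYP-D3(BJ)/def2-SVP in the gas phase turned out 9.2 kcal/mol too low.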